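`C[C:3]1=[C:6](C(F)(F)F)[C@H:1]2CC[C@@H:5]1[C:4]2=[O:9]>>C[C:3]1=[CH:5]CC[CH:1]=[C:6]1C(F)(F)F.[C-:4]#[O+:9]`

`C[C:3]1=[C:6](c2ccccc2)[C@@H:1]2CC[C@H:5]1[C:4]2=[O:9]>>C[C:3]1=[CH:5]CC[CH:1]=[C:6]1c1ccccc1.[C-:4]#[O+:9]`

As drawn, from left to right, either reaction is a cheletropic loss of carbon monoxide from a cyclic ketone to a diene.

The trifluoromethyl member and the phenyl member differ at one position: C6 bears a trifluoromethyl group in the trifluoromethyl member and a phenyl group in the phenyl member. Each reactant is a bicyclic ketone, a six-membered carbocycle spanned across two opposite carbons by a one-carbon carbonyl bridge. C1 and C5 are the bridgehead carbons, and C4 is the carbonyl carbon, joined to both of them and double-bonded to O9. Two further bridges link C1 and C5: one of two methylene carbons, and one made of C6 and C3, which are joined by a double bond. C3 carries a methyl group. In both reactions two bonds break, C1-C4 and C5-C4, and C4 leaves with O9 as carbon monoxide, drawn with a triple bond. C1-C6 rises to a double bond, C3-C5 rises to a double bond, and C6-C3 drops to a single bond. The varied group stands on C6, an atom that keeps all its neighbours, and C6 is bonded directly to C1, one of the two carbons that is cut from C4. The remaining product of each member is a cyclohexadiene with the methyl group on C3 and the varied group on C6.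

All barriers here are electronic energies in the gas phase; two barriers that lie 1.0 kcal/mol or less apart count as too close to call; both members' barriers are counted from the reactant at its lowest located minimum; both levels use one set of geometries, optimised at B3LYP-D3(BJ)/def2-SVP.

At B3LYP/def2-SVP the barrier is 36.2 kcal/mol for the trifluoromethyl member and 37.7 kcal/mol for the phenyl member; between the two lies a gap of 1.5 kcal/mol, the trifluoromethyl member being the lower.

At B3LYP-D3(BJ)/def2-SVP, the trifluoromethyl member has a barrier of 35.4 kcal/mol and the phenyl member one of 36.6 kcal/mol; the gap is 1.2 kcal/mol, and the lower barrier is the trifluoromethyl member's.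

Between B3LYP/def2-SVP and B3LYP-D3(BJ)/def2-SVP the two barriers move by -0.8 kcal/mol (the trifluoromethyl member) and -1.1 kcal/mol (the phenyl member): the gap (the phenyl member's barrier less the trifluoromethyl member's) goes from +1.5 kcal/mol to +1.2 kcal/mol and so moves by 0.3 kcal/mol.

Among 320 counted pairs that 264 reactions of the class form, a barrier's move has a median size of 1.0 kcal/mol, a gap's move one of 0.3 kcal/mol, and eight of ten gaps move by no more than 0.6 kcal/mol; among the 129 pairs with a called gap at B3LYP/def2-SVP the order is the same at B3LYP-D3(BJ)/def2-SVP for 110, the other way round for none and too close to call for 19; this pair is one of those counted.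

With a further pair of the class in view, the gap at B3LYP/def2-SVP carries over to B3LYP-D3(BJ)/def2-SVP as it is, within 0.6 kcal/mol in eight cases of ten; the barriers themselves move at least twice as far: 1.0 kcal/mol in the median against 0.3 kcal/mol; these numbers leave aside how near either level comes to the truth.

Here the gap moves by 0.3 kcal/mol, which is within the allowance of 0.6 kcal/mol; and the order stands: the lower barrier is the trifluoromethyl member's at B3LYP/def2-SVP and at B3LYP-D3(BJ)/def2-SVP.

How often such an estimate holds was counted on some computed cases of the class; for further cases it may hold less often.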